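I have one step in front of me: `CS(=O)(=O)[N:7]=[N+:3]=[N-:6].COC[CH:4]=[C:2](C)C>>COC[C@@H:4]1[N:7](S(C)(=O)=O)[N:3]=[N:6][C:2]1(C)C`. The forecaster's first thought was that the sulfonyl group should pull electron density out of the azide. The step drawn here, read from left to right, is a 1,3-dipolar cycloaddition of an azide to an alkene. Partner A is `CS(=O)(=O)[N:7]=[N+:3]=[N-:6]`, which bears N3, N6 and N7, and partner B is `COC[CH:4]=[C:2](C)C`, which bears C2 and C4.

I read the drawing before anything else. N7 carries the sulfonyl group. N6 is the free end of the azide, and N3 stands between them. C4 carries a hydrogen and the methoxymethyl arm. C2 carries two methyl groups. N7-C4 forms, and N6-C2 forms. C4-C2 drops to a single bond, and so does N7-N3. The drawn product has a five-membered ring of N7, N3, N6, C2 and C4. I commit to that reading and go on to the forecaster's line.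

The forecaster reasoned that partner A would become the electron-poor side. It expected the filled orbital of the alkene to donate into the empty orbital of the azide. It thought the two methyl groups would raise that filled orbital, which should help. It judged that C4 would be the more nucleophilic carbon. It reasoned that pairing N7 with C4 and N6 with C2 would be the mismatched choice. The forecaster argued that the methyl groups on C2 would impede N6 on its way in. It expected these costs to take back part of the help. From all this the forecaster guessed a barrier for the step. It expected N6-C2 to be the longer forming bond at the saddle point, and it guessed a length for each. It pictured a transition state of central character.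

Now I go to the saddle point itself. It has a single imaginary frequency of 336i cm-1.

I take N7 and C4 now. The optimised structure has an N7-C4 distance of 2.22 Å at the transition state. The forecast of 2.15 Å for N7-C4 came out 0.07 Å too short, which counts as a hit.

Next I measure the other new contact. In the calculation the transition state has an N6-C2 distance of 2.08 Å. The forecast of 2.35 Å for N6-C2 came out 0.27 Å too long. The guess that N6-C2 would be the longer forming bond does not hold: it is the shorter of the two at the saddle point.

Both contacts close in the ring. At the far end I read an N7-C4 distance of 1.47 Å at the product end of the path and an N6-C2 distance of 1.50 Å.

How far have the bonds come? As my measure, by bond order is meant the Wiberg bond order in the IAO basis, at B3LYP-D3(BJ)/def2-SVP. I check the new bonds. The computed structure has N7-C4 with a bond order of 0.29 at the transition state and N6-C2 with a bond order of 0.38. I check the old framework. There I find N7-N3 with a bond order of 1.37, C4-C2 with a bond order of 1.46 and N3-N6 with a bond order of 2.09. I put the new bonds on a scale from start to finish. N7-C4 has covered 31% of the way to its product bond order. N6-C2 has covered 40% of the way to its product bond order. On average the two forming bonds stand at 35% of their change in bond order. I note a synchronicity of 0.87 at the transition state. On the look of the saddle point, the blind forecast that the transition state would be central does not hold: the saddle point is early.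

Now I turn to energy. Energies are given in electronic energy at ωB97M-V/def2-TZVP//B3LYP-D3(BJ)/def2-SVP in the gas phase, unless something else is named, and a barrier is counted from the separated molecules.

I begin with the two ends of the step. The ring closure comes with a -34.7 kcal/mol reaction energy in electronic energy between the separate, relaxed molecules of the two sides at ωB97M-V/def2-TZVP//B3LYP-D3(BJ)/def2-SVP in the gas phase.

Then the orbitals of the two partners. The gap from the HOMO of partner B to the LUMO of partner A at B3LYP-D3(BJ)/def2-SVP, 4.4 eV, is smaller than the gap from the HOMO of partner A to the LUMO of partner B at B3LYP-D3(BJ)/def2-SVP, 8.7 eV.

What does it cost to reach the saddle point? I split the cost into parts. The electronic distortion energy of partner B at B3LYP-D3(BJ)/def2-SVP in the gas phase, 10.4 kcal/mol, is smaller than that of partner A, 26.6 kcal/mol. Against that stands an electronic interaction energy of -29.0 kcal/mol between the two distorted partners at the transition state at B3LYP-D3(BJ)/def2-SVP in the gas phase. I set the parts next to each other. The 26.6 kcal/mol of electronic energy to distort partner A, the 10.4 kcal/mol of electronic energy to distort partner B and the electronic interaction energy of -29.0 kcal/mol between them add up to the barrier of 8.0 kcal/mol in electronic energy above the separated molecules at B3LYP-D3(BJ)/def2-SVP in the gas phase.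

One number remains, the one I have been heading for. The calculation gives a 17.4 kcal/mol barrier in electronic energy above the separated molecules at ωB97M-V/def2-TZVP//B3LYP-D3(BJ)/def2-SVP in the gas phase. The blind forecast of 22.0 kcal/mol for the barrier in electronic energy above the separated molecules at ωB97M-V/def2-TZVP//B3LYP-D3(BJ)/def2-SVP in the gas phase came out 4.6 kcal/mol too high.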